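`CC[C:2]#[N+:4][CH2-:8].CO/[CH:5]=[CH:7]/C`

Let us begin with what is on the board. One partner has an ethyl group on C2, and C2 is triply bonded to N4, which carries the positive charge. N4 is joined to C8, a methylene end with the negative charge. The other partner has a methoxy group on C5 and a methyl group on C7, and those two carbons share the double bond. The whole step reads `CC[C:2]#[N+:4][CH2-:8].CO/[CH:5]=[CH:7]/C>>CC[C:2]1=[N:4][CH2:8][C@H:5](OC)[C@H:7]1C`. Two bonds form, C2-C7 and C8-C5, while C7-C5 drops to a single bond and C2-N4 drops from a triple to a double bond. The product carries a five-membered ring.

The step drawn here, read from left to right, is a 1,3-dipolar cycloaddition of a nitrile ylide to an alkene.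

What should we look for before any energy goes up? The forecaster reasoned that the ylide was a very reactive, high-energy dipole. The forecaster argued that the methoxy-bearing alkene was a mismatched partner for the filled orbital of the ylide. That mismatch should push the barrier up, while the reactivity of the ylide should hold it down. Two strong sigma bonds should replace two pi bonds. The forecaster reasoned that the charge-separated dipole was already destabilised. The reaction energy should therefore be negative.

Now we need a convention for the board: what follows is electronic energy at ωB97M-V/def2-TZVP on geometries from B3LYP-D3(BJ)/def2-SVP in the gas phase, with each barrier counted from the separated molecules, wherever nothing else is named. The calculation gives an 11.9 kcal/mol barrier above the separated molecules, in electronic energy at ωB97M-V/def2-TZVP//B3LYP-D3(BJ)/def2-SVP in the gas phase. On that climb, the blind forecast of 9.0 kcal/mol for the barrier in electronic energy above the separated molecules at ωB97M-V/def2-TZVP//B3LYP-D3(BJ)/def2-SVP in the gas phase was 2.9 kcal/mol too low.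

Let us go through the kinds of energy one at a time. Zero-point energy is the energy of vibration that every molecule retains in its lowest vibrational state. With that term included, we have a 12.6 kcal/mol barrier above the separated molecules, in electronic energy with zero-point energy at ωB97M-V/def2-TZVP//B3LYP-D3(BJ)/def2-SVP in the gas phase. Enthalpy comes next, with a 12.3 kcal/mol barrier above the separated molecules, in enthalpy at ωB97M-V/def2-TZVP//B3LYP-D3(BJ)/def2-SVP in the gas phase. Free energy then brings a 24.3 kcal/mol barrier above the separated molecules, in free energy (harmonic, 1 atm) at ωB97M-V/def2-TZVP//B3LYP-D3(BJ)/def2-SVP in the gas phase. Treating the low modes as Grimme does, we arrive at a 25.3 kcal/mol barrier above the separated molecules, in free energy (low modes after Grimme, 1 atm) at ωB97M-V/def2-TZVP//B3LYP-D3(BJ)/def2-SVP in the gas phase. Moving to the other standard state, we write a 22.4 kcal/mol barrier above the separated molecules, in free energy (harmonic, 1 M) at ωB97M-V/def2-TZVP//B3LYP-D3(BJ)/def2-SVP in the gas phase. With the low modes after Grimme in that same standard state, we write a 23.4 kcal/mol barrier above the separated molecules, in free energy (low modes after Grimme, 1 M) at ωB97M-V/def2-TZVP//B3LYP-D3(BJ)/def2-SVP in the gas phase.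

Now for the starting point of the count. The complex that the two molecules form is a starting point of its own. From there we find a 16.0 kcal/mol barrier above the complex of the two partners, in electronic energy at ωB97M-V/def2-TZVP//B3LYP-D3(BJ)/def2-SVP in the gas phase. For the low modes after Grimme, the same starting point gives a 17.0 kcal/mol barrier above the complex of the two partners, in free energy (low modes after Grimme, 1 atm) at ωB97M-V/def2-TZVP//B3LYP-D3(BJ)/def2-SVP in the gas phase. How far apart do the two zeros lie? Counted from the complex of the two partners the barrier in electronic energy at B3LYP-D3(BJ)/def2-SVP in the gas phase is 5.7 kcal/mol higher than counted from the separated molecules. One caution: in a basis of this size each partner borrows the other's basis functions once the two are close, which lowers the complex and the transition state by a few kcal/mol against the separated molecules (basis-set superposition).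

Where does the step lead? We find a reaction energy that comes to -60.6 kcal/mol between the minima at the two ends of the path, in electronic energy at B3LYP-D3(BJ)/def2-SVP in the gas phase. We also find a reaction energy that comes to -70.0 kcal/mol between the minima at the two ends of the path, in electronic energy at ωB97M-V/def2-TZVP//B3LYP-D3(BJ)/def2-SVP in the gas phase. Finally we have a reaction energy that comes to -74.7 kcal/mol between the separate, relaxed molecules of the two sides, in electronic energy at ωB97M-V/def2-TZVP//B3LYP-D3(BJ)/def2-SVP in the gas phase. The blind forecast of -66.0 kcal/mol for the reaction energy in electronic energy between the separate, relaxed molecules of the two sides at ωB97M-V/def2-TZVP//B3LYP-D3(BJ)/def2-SVP in the gas phase was 8.7 kcal/mol too high.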